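In the azine `[cH:1]1[cH:8][cH:3][n:5][n:7][cH:11]1`, C3 stands next to N5 and C11 next to N7, and each of these two carbons carries one hydrogen. This molecule is pyridazine, a six-membered ring with its two nitrogens side by side. The alkene `CCC[CH:4]=[CH2:2]` has a methylene end at C2, while C4 carries one hydrogen and a propyl chain. The product side is the single molecule `CCC[C@@H:4]1[C@@H:11]2[CH:1]=[CH:8][C@@H:3]([N:5]=[N:7]2)[CH2:2]1`. As drawn, from left to right, this step is a Diels-Alder reaction of an azine with an alkene.

Two bonds are new on the product side: C3-C2 forms and C11-C4 forms. No link between two atoms is gone outright; what goes is double-bond character. C2-C4 drops to a single bond. In the old ring, C3-N5, N7-C11, C8-C3 and C1-C11 each drop to a single bond, while N5-N7 and C1-C8 each rise to a double bond. C3 and C11 are now bridgeheads, joined by three bridges of two atoms each: C1-C8, N5-N7 and C2-C4. The propyl chain ends up on the bridge carbon bonded to C11, the carbon that also bears N7. C3, C4 and C11 each carry four different groups, and the product is drawn with a defined stereochemistry at all three.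

The geometries come from B3LYP-D3(BJ)/def2-SVP and stay the same at both levels; reaction energies are differences between the separate, relaxed molecules of the two sides; electronic energies in the gas phase are used throughout. At B3LYP-D3(BJ)/def2-SVP this step's reaction energy is -9.3 kcal/mol; at ωB97M-V/def2-TZVP it is -13.4 kcal/mol: a shift of -4.1 kcal/mol. Within the class, over 586 counted steps, the median shift is -3.8 kcal/mol, with eight of ten between -5.1 kcal/mol and -2.7 kcal/mol; this step is among those counted and lies inside that span. For a further step of this class, the reaction energy at ωB97M-V/def2-TZVP is estimated as the one at B3LYP-D3(BJ)/def2-SVP less 3.8 kcal/mol, give or take 1.3 kcal/mol, as far as that span reaches from the median; such a margin covers the move from one level to the other and says nothing of the error left at the second. This step by the rule: -9.3 kcal/mol less 3.8 kcal/mol comes to -13.1 kcal/mol; at ωB97M-V/def2-TZVP the calculation gives -13.4 kcal/mol, 0.3 kcal/mol away, inside the margin.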